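Start with what the forecaster could see, and what stayed hidden. It had the two reactants, `NO[C:5](N)=[O:1]` and `C[CH:6](C)C`, the product `C[C:6](C)(C)[C:5](N)(ON)[OH:1]`, and the list of bonds that change. It had no energy, no length and no bond order. You can read the same things off the drawings. C6 carries three methyl groups and H6. C5 carries an amino group, an aminooxy group and the doubly bonded O1. Between reactants and product, C6-C5 forms, H6-O1 forms, and C6-H6 breaks. C5-O1 drops to a single bond. At the transition state the reacting atoms form a ring of four atoms.

How did the forecaster get from there to a barrier? The forecaster reasoned that a hydrogen caught between carbon and oxygen in so small a ring would overlap poorly with both. It thought the bond from the tertiary carbon to hydrogen strong and unpolarised, with nothing on that carbon to ease its breaking. The forecaster argued that the two heteroatom groups on the carbonyl carbon would feed their lone pairs into the carbonyl group, so that this carbon should accept a new bond reluctantly. It expected that stabilisation to vanish in the tetrahedral product. The forecaster judged that the three methyl groups might support some positive charge, but it thought the oxygen too weakly basic for charge separation to help. All of this should give a very high barrier. The forecaster also expected a late transition state, with the new carbon-carbon bond substantially formed and the bond from carbon to hydrogen clearly stretched.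

Bond orders (Wiberg, IAO basis) and IAO charges are ours, at B3LYP-D3(BJ)/def2-SVP on the geometries of the RGD1 data set. The saddle point and the energies are that set's own: electronic energies at B3LYP-D3/TZVP in the gas phase, each side as the set optimised it, each molecule on its own. The set assigned the saddle point to this reaction with a trained classifier, and it reports no path followed from it at a DFT level.

What does the ring look like? Take the new carbon-carbon contact: the optimised saddle point has a C6-C5 distance of 2.25 Å at the transition state. On that distance, the forecast of 2.10 Å for C6-C5 is 0.15 Å shorter than the calculated value and counts as a hit. Next, the bond that breaks, where the geometry shows a C6-H6 distance of 1.52 Å. The forecast of 1.38 Å for C6-H6 is 0.14 Å shorter than the calculated value and counts as a hit. The hydrogen's other contact comes out as an H6-O1 distance of 1.19 Å.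

How far has each bond come? The bond orders speak to that: C6-C5 has made 34% of its change in bond order, and C6-H6 has made 72% of its change in bond order. For the bond to oxygen, H6-O1 has made 51% of its change in bond order. Setting the two bonds at C6 side by side, at the transition state, C6-C5 is less advanced than C6-H6. Now pool the three: on average the three forming and breaking bonds stand at 52% of their change in bond order at the transition state. As for where the saddle point stands between the two sides, the blind forecast that the transition state would be late does not hold: this is a central transition state.

Now the energies. From reactants to product you find a 12.2 kcal/mol reaction energy. For the back reaction the data set has a 70.9 kcal/mol reverse barrier above the product. And how high is the forward climb? The calculation gives an 83.1 kcal/mol barrier above the separate reactants. Against this number, the blind forecast of 62.0 kcal/mol for the barrier lies 21.1 kcal/mol under the calculated value.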